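You asked what it costs to move the aryl group in this step: `[Pd+:2]([c:6]1cccc(c1N=C1NCCN1)F)(<-[OH:5][B-:1]1(OCCO1)[c:3]1ccc(F)cc1)<-[P:4](C(C)(C)C)(c1ccccc1-c1ccccc1)C(C)(C)C>>[Pd:2](<-[OH:5][B:1]1OCCO1)(<-[P:4](c1c(cccc1)-c1ccccc1)(C(C)(C)C)C(C)(C)C)([c:3]1ccc(cc1)F)[c:6]1c(c(ccc1)F)N=C1NCCN1`. Start at the far end of the structure on the left, with the fluorophenyl ring, whose carbon C3 sits on B1. Boron carries the negative charge and also holds the glycol ring through its oxygens, along with the hydroxyl oxygen O5. From there, O5 gives both electrons to Pd2, the cationic metal at the centre. Pd2 also holds C6 of a second aryl ring, which bears a fluorine and a nitrogen linked to a cyclic guanidine group, and it accepts both electrons from P4. P4 belongs to biphenylyl di-tert-butylphosphine. What happens here is an aryl transfer from boron to palladium (a transmetalation). The drawing leaves it out, but C3 bridges B1 and Pd2 from the start. Both energies and geometries were obtained with OrbMol v2, which is a neural network potential.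

Given only the drawing, the forecaster saw a cationic square-plane at palladium, with the ipso carbon already leaning into the site opposite the phosphine. It judged the ring of palladium, oxygen, boron and carbon to be pre-organised, and it took the step for a plain shift of the aryl group from boron to an electrophilic metal. The electron-rich fluoroaryl ring and the strong pull of the cationic metal suggested a modest barrier. The phosphine opposite the new bond and the crowding tert-butyl groups argued against a vanishing one. At the saddle point it pictured C3 shared between palladium and boron, with the ring tilted and boron beginning to flatten. For the end it reasoned that the charge separation was gone, that boron had turned planar with donation from the glycol oxygens, and that a strong metal-aryl bond had formed while the link to O5 had weakened. It therefore called the step clearly downhill.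

Here is what the calculation found. Numbers mean gas-phase electronic energy, measured from the starting minimum. The path climbs to a saddle point 6.9 kcal/mol above the start. The path was followed from a single initial conformer. On the barrier the forecaster offered 11.0 kcal/mol, which is 4.1 kcal/mol too high. Next comes the energy of the whole step. The end lies 8.9 kcal/mol below the start, leaving 15.8 kcal/mol for the reverse step. On the end minus the start the forecaster said -13.0 kcal/mol, which is 4.1 kcal/mol too low.

Now follow the atoms, taking the metal side first. The bond Pd2-C3 is completed, and C3-B1 is lost. Pd2-C3 passes from 2.45 Å at the start to 2.17 Å in the transition structure and to 2.02 Å at the end. For the forming bond at the transition state the forecast stood at 2.22 Å, 0.05 Å too long. Then look at the boron side. C3-B1 is 1.63 Å at the start and 1.94 Å at the saddle. On the breaking bond at the transition state the forecaster gave 1.85 Å, which is 0.09 Å too short. The potential was fitted to ωB97M-V/def2-TZVPD. Last, stand at the metal and read the groups around it. Around Pd2, C3 faces P4 and O5 faces C6 at the saddle point. At the saddle point the angle P4-Pd2-C3 is 179°, at the end 176°. At the saddle point the angle C6-Pd2-C3 comes to 87°; it is 101° at the start and 79° at the end. The oxygens on boron and the phosphine complete the picture. At the saddle point the total of the angles between the oxygens at B1 comes to 339°; it is 325° at the start and 360° at the end. At the start Pd2-P4 is 2.33 Å, at the saddle point 2.39 Å, at the end 2.49 Å. No further arrangement of the groups round palladium was computed.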